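What can be known before any calculation? The forecaster could see the structures, the bonds that change, the level and the medium, and it could see no number from the calculation. So what do the structures themselves show? The reaction as drawn is `FC(F)(F)c1ccc([C@@H:3]([CH:1]=[CH2:7])[S:6][C:2]#[N:9])cc1>>FC(F)(F)c1ccc(/[CH:3]=[CH:1]\[CH2:7][N:9]=[C:2]=[S:6])cc1`.

The step drawn here, read from left to right, is a [3,3]-sigmatropic rearrangement of an allylic cyanate or thiocyanate to an isocyanate or isothiocyanate.

S6 is bonded to C3, the carbon that also carries the aryl ring and the vinyl group C1-C7. The ring bears a trifluoromethyl group. C2 sits between S6 and N9, with a triple bond to N9. In the step N9-C7 forms and S6-C3 breaks. C3-C1 rises to a double bond and C1-C7 drops to a single bond. C2-S6 rises to a double bond and the triple bond N9-C2 becomes a double bond. The reacting atoms form a ring of six atoms at the transition state.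

What would a reader of these structures make of them? The forecaster reasoned that C3 would spread partial positive character into the aryl ring as sulfur left, and that this would make the sulfur-carbon bond cheaper to stretch. The forecaster expected the trifluoromethyl group to blunt this effect somewhat. It reasoned that the new double bond conjugated with the ring and the isothiocyanate group would favour the product, and that this would hold the barrier down. The forecaster pictured both changing bonds as long at the transition state. It reasoned that the smaller nitrogen atom would leave the forming bond somewhat less stretched against its equilibrium value. The forecaster guessed a value for the barrier and a value for each of the two lengths. It concluded that the transition state would be central.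

First the bond that has to go. The optimised reactant has S6-C3 measuring 1.90 Å at the reactant end of the path. How far has it stretched on the way to the saddle point? The optimised saddle structure has S6-C3 measuring 2.67 Å at the transition state. The forecast of 2.55 Å for S6-C3 turned out 0.12 Å too short, which counts as a hit.

Next the bond that has to form. The computed path has N9-C7 measuring 1.44 Å at the product end of the path and N9-C7 measuring 2.24 Å at the transition state. The forecast of 2.28 Å for N9-C7 turned out 0.04 Å too long, which counts as a hit.

Do lengths alone say how far each bond has come? For that the bond orders are needed. Here the bond orders are of Wiberg's kind, in the IAO basis and the charges are IAO charges. The saddle structure carries N9-C7 with a bond order of 0.25 at the transition state and S6-C3 with a bond order of 0.28. On the side of the cyano group stand N9-C2 with a bond order of 2.43 and C2-S6 with a bond order of 1.50. On the side of the allyl unit stand C3-C1 with a bond order of 1.44 and C1-C7 with a bond order of 1.49. Measured against the ends of the path, N9-C7 has covered 25% of the way to its product bond order, and S6-C3 has covered 70% of the way to its product bond order. The two forming and breaking bonds have made 47% of their change in bond order on average. The blind forecast that the transition state would be central holds: the transition state is central.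

Does the path pause anywhere on the way? The path runs in one stage, and along the path S6-C3 changes before N9-C7.

What marks this structure as a saddle point? Its vibrations include a single imaginary frequency of 234i cm-1. N9-C7 makes up 73% of the stretching of the two forming and breaking bonds in the imaginary mode, and S6-C3 makes up 27% of the stretching of the two forming and breaking bonds in the imaginary mode.

Where does the charge go? The calculation sets S6 with a charge of 0.22 e at the reactant end of the path beside S6 with a charge of -0.02 e at the transition state. At the other end of the chain it sets N9 with a charge of -0.23 e at the reactant end of the path beside N9 with a charge of -0.31 e at the transition state.

What remains is the energy. Unless something else is named, barriers are counted from the minimum at the reactant end of the path and given in electronic energy, in the gas phase, at B3LYP-D3(BJ)/def2-SVP. How do the two ends of the path compare? The computed answer is a reaction energy of -15.1 kcal/mol between the minima at the two ends of the path, in electronic energy at B3LYP-D3(BJ)/def2-SVP in the gas phase.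

And how high is the pass between them? The answer has to be asked of more than one method. One reading is a barrier of 25.7 kcal/mol above the minimum at the reactant end of the path, in electronic energy at ωB97M-V/def2-TZVP//B3LYP-D3(BJ)/def2-SVP in the gas phase. A second is a barrier of 24.3 kcal/mol above the minimum at the reactant end of the path, in electronic energy at M06-2X/6-311+G(d,p)//B3LYP-D3(BJ)/def2-SVP in the gas phase. A third is a barrier of 14.2 kcal/mol above the minimum at the reactant end of the path, in electronic energy at B3LYP-D3(BJ)/6-31G(d)//B3LYP-D3(BJ)/def2-SVP in the gas phase. Last comes a barrier of 15.3 kcal/mol above the minimum at the reactant end of the path, in electronic energy at B3LYP-D3(BJ)/def2-SVP in the gas phase. The blind forecast of 22.0 kcal/mol for the barrier in electronic energy above the minimum at the reactant end of the path at B3LYP-D3(BJ)/def2-SVP in the gas phase turned out 6.7 kcal/mol too high. On the same geometries the more reliable ωB97M-V/def2-TZVP gives this step a reaction energy of -6.4 kcal/mol.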